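I start with what is drawn. The ring in `O=[C:4]1[CH:2]=[C:3](Cl)[C@@H:8]1C(F)F` has four members and holds a carbonyl group. C4 is the carbonyl carbon. C2 stands next to it, carries one hydrogen and is double-bonded to C3. C3 bears the chlorine. C8 sits between C3 and C4. It bears one hydrogen and the difluoromethyl group. `O=[C:4]1[CH:2]=[C:3](Cl)[C@H:8]1C(F)F` has the same atoms and the same connections. The two differ in the configuration at C8. They are mirror images, and either enantiomer can take either of the two paths below.

Which bonds change? I write the step out for one path: `O=[C:4]1[CH:2]=[C:3](Cl)[C@@H:8]1C(F)F>>O=[C:4]=[CH:2]/[C:3](Cl)=[CH:8]\C(F)F`. C4-C8 breaks. C4-C2 rises to a double bond. C3-C8 rises to a double bond. C2-C3 drops to a single bond. The ring opens to a chain. The other path changes the same four bonds. The fork lies in the geometry of the new alkene. One path gives `O=C=C/C(Cl)=C\C(F)F`. The other gives `O=C=C/C(Cl)=C/C(F)F`. I call them the E-alkene path and the Z-alkene path.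

What would one expect from the structures alone? The forecaster reasoned that the difluoromethyl group would swing inward toward C2 on the E-alkene path and outward on the Z-alkene path. The forecaster argued that only a group with a low-lying empty orbital would rotate inward. The forecaster thought that the carbon-fluorine antibonding orbitals would be poor acceptors. It expected that a hydrogen and two fluorines would sit badly in the inward position next to C2. The forecaster judged that the chlorine on C3 would trim the outward preference and would leave it standing. The forecaster expected that the Z-alkene path would have the lower barrier. It guessed a value for the gap as well.

Energies now. Energies are given in electronic energy at ωB97M-V/def2-TZVP//B3LYP-D3(BJ)/def2-SVP in the gas phase, unless something else is named, and a barrier is counted from the reactant at its lowest located minimum. On the two barriers: the blind forecast that the Z-alkene path would have the lower barrier holds: the barrier in electronic energy above the reactant at its lowest located minimum at ωB97M-V/def2-TZVP//B3LYP-D3(BJ)/def2-SVP in the gas phase on the Z-alkene path, 26.5 kcal/mol, is lower than that on the E-alkene path, 27.6 kcal/mol. The blind forecast of 2.0 kcal/mol for the gap by which the Z-alkene path would lie below the other, both barriers taken in electronic energy above the reactant at its lowest located minimum at ωB97M-V/def2-TZVP//B3LYP-D3(BJ)/def2-SVP in the gas phase, came out 0.9 kcal/mol too large, which counts as a hit.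

I pin down the gap itself. The barrier in electronic energy above the reactant at its lowest located minimum at ωB97M-V/def2-TZVP//B3LYP-D3(BJ)/def2-SVP in the gas phase of the Z-alkene path lies 1.1 kcal/mol below that of the E-alkene path. The Z-alkene path is favoured over the E-alkene path, of the paths computed.

I also ask what each path ends with. The reaction energy in electronic energy between the separate, relaxed molecules of the two sides at ωB97M-V/def2-TZVP//B3LYP-D3(BJ)/def2-SVP in the gas phase on the E-alkene path, -0.9 kcal/mol, and that on the Z-alkene path, -1.6 kcal/mol, are about the same.

Now the saddle points. Charges are IAO charges and bond orders are Wiberg bond orders in the IAO basis, at B3LYP-D3(BJ)/def2-SVP. How far has the breaking bond come on each path? The share of its change in bond order that C4-C8 has made at the E-alkene transition state, 64%, is larger than that at the Z-alkene transition state, 58%. I place each saddle point on its path. The E-alkene transition state is late, and the Z-alkene transition state is central.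

Charges next. I look at the two ends of the breaking bond. The two paths are about the same in the charge on C4 and the charge on C8, all at the transition state.

I return to the barriers: the barrier in electronic energy above the reactant at its lowest located minimum at B3LYP-D3(BJ)/def2-SVP in the gas phase on the E-alkene path, 24.4 kcal/mol, and that on the Z-alkene path, 23.7 kcal/mol, are about the same.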